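`C=[CH:1][CH:8](N)[CH:3]=O`

The bonds that change in this fragmentation lie in a ring of four atoms: C1, H1, C3 and C8. In the reactant `C=[CH:1][CH:8](N)[CH:3]=O` the vinyl carbon C1 carries H1 and is bonded to C8, the carbon that bears the amino group. C8 in turn holds the aldehyde carbon C3. The ring is closed by the contact between H1 and C3, which are not bonded in the reactant. The products are the amino-substituted allene `C=[C:1]=[CH:8]N` and formaldehyde `O=[CH2:3]`, as the full equation `C=[CH:1][CH:8](N)[CH:3]=O>>C=[C:1]=[CH:8]N.O=[CH2:3]` shows.

Reading the two sides against each other gives the list of changes. C3-H1 forms. C1-H1 breaks, and C8-C3 breaks as well. C8-C1, drawn single in the reactant, rises to a double bond and becomes part of the allene. One hydrogen is thus handed from the vinyl carbon to the departing aldehyde carbon while the carbon skeleton is cut next to the amino group.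

Several questions remain open from the drawing alone. Where on the path does the transition state lie? How far has each of the three bonds come at that point? Do the bonds change in one stage or in several? And how high is the barrier for a hydrogen transfer through so small a ring?

Two conventions are needed for what follows. As to the bonding measures, by bond order is meant the Wiberg bond order in the IAO basis, by charge the IAO charge. As to the energies, barriers are counted from the minimum at the reactant end of the path; unless something else is named they are given in electronic energy, in the gas phase, at B3LYP-D3(BJ)/def2-SVP.

On the manner of the change, along the path the bonds change in one stage. The place to look next is the top of the profile, where H1 stands between its two carbon partners and C8-C3 is being stretched. In the computed path, at 55% of the stretch of the path in which the bonds change the electronic energy at B3LYP-D3(BJ)/def2-SVP in the gas phase is 85.4 kcal/mol above the minimum at the reactant end of the path, with C3-H1 at 1.26 Å (bond order 0.57), C1-H1 at 1.53 Å (0.26), C8-C3 at 1.84 Å (0.53). This point is the saddle point itself: the transition state lies at 55% of the stretch of the path in which the bonds change, and judged by how far the bond changes have come, the transition state is central.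

How do the hydrogen transfer and the carbon-carbon cleavage compare there? According to the bond orders, at the transition state, C8-C3 is less advanced than C3-H1, and C1-H1 is further along than C8-C3 at the transition state.

The height of the profile is a barrier in electronic energy above the minimum at the reactant end of the path at B3LYP-D3(BJ)/def2-SVP in the gas phase that comes to 85.4 kcal/mol. A single-point energy on the same geometries yields a barrier in electronic energy above the minimum at the reactant end of the path at ωB97M-V/def2-TZVP//B3LYP-D3(BJ)/def2-SVP in the gas phase that comes to 87.2 kcal/mol.

What remains is the product end of the stretch, where the matter of interest is the separation of the formaldehyde carbon from C8 and the state of the bond that H1 has left. There, at 97% of the stretch of the path in which the bonds change the electronic energy at B3LYP-D3(BJ)/def2-SVP in the gas phase is 53.7 kcal/mol above the minimum at the reactant end of the path, with C3-H1 at 1.12 Å (bond order 0.88), C1-H1 at 2.15 Å (0.01), C8-C3 at 2.23 Å (0.13).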